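Which bonds have to be made in `O=C1CC[N+:5](=[CH2:2])[N-:3]1.c1coc([C:8]#[CH:1])n1>>O=C1CC[N:5]2[CH2:2][CH:1]=[C:8](c3ncco3)[N:3]12`? Two bonds form: C2-C1 and N3-C8.

The step drawn here, read from left to right, is a 1,3-dipolar cycloaddition of an azomethine imine to an alkyne.

What are the two molecules? `[CH2:2]=[N+:5]1CCC(=O)[N-:3]1` is a five-membered ring of N5, N3, a carbonyl carbon and two methylene carbons. N3 carries the negative charge and stands between N5 and the carbonyl carbon. N5 carries the positive charge and a double bond out of the ring to the methylene carbon C2. `[CH:1]#[C:8]c1ncco1` is an alkyne: C1 is its end and bears one hydrogen, while C8 bears an oxazole ring, joined through the ring carbon between oxygen and nitrogen.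

Which other bonds change in the drawing? C2-N5 drops to a single bond, and the C1-C8 triple bond becomes a double bond.

What is new in `O=C1CC[N:5]2[CH2:2][CH:1]=[C:8](c3ncco3)[N:3]12`? A second five-membered ring, made of N5, C2, C1, C8 and N3, shares N3 and N5 with the old ring. C1 now bears C2 and its hydrogen, C8 bears N3 and the oxazole ring, and the formal charges are gone.

Counted from the separated molecules: electronic energies, gas phase, geometries from B3LYP-D3(BJ)/def2-SVP throughout.

Between B3LYP/def2-SVP and B3LYP-D3(BJ)/def2-SVP this step's barrier moves by -8.4 kcal/mol: from 10.5 kcal/mol to 2.1 kcal/mol.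

The median move among 392 steps of its class computed alike is -8.6 kcal/mol; eight of ten of those steps lie between -10.1 kcal/mol and -7.3 kcal/mol: this step lies inside that span.

What carries over to a next step computed alike is the barrier at B3LYP/def2-SVP plus the class's median, with an allowance of 1.5 kcal/mol, as an estimate of the barrier at B3LYP-D3(BJ)/def2-SVP: no fewer than eight of ten counted steps lay within the allowance.

Taken as it is, this step's barrier at B3LYP/def2-SVP misses the one at B3LYP-D3(BJ)/def2-SVP by 8.4 kcal/mol; after the median is added the sum, 1.9 kcal/mol, stands 0.2 kcal/mol away, within the allowance.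

This step is not among the 392 steps counted.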